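Which bonds have to be made and broken in this step, `c1ccc(Oc2cc[n:2][c:6]([N:3]=[N+:7]=[N-:9])c2)cc1>>c1ccc(Oc2cc[n:2]3[n:9][n:7][n:3][c:6]3c2)cc1`?

As drawn, from left to right, this step is an azide-tetrazole ring closure. One bond has to be made, N2-N9, and as drawn none has to break. N2 is the ring nitrogen of a pyridine, and N9 is the terminal nitrogen of the azide group. The azide chain runs N3, N7, N9 and hangs from C6, the ring carbon next to N2. The two atoms of the new bond therefore belong to one molecule, at the two ends of the chain N2, C6, N3, N7, N9, so the new bond closes a ring.

Now look at what sits at each of these atoms in the reactant. N2 has two ring neighbours: C6 and an unlabelled carbon that carries a hydrogen. C6 bears N2, N3 and a further ring carbon that carries a hydrogen. That carbon leads on to the ring carbon opposite N2, which holds the phenoxy group, an ether oxygen joining the pyridine to a phenyl ring. None of the labelled atoms bears the phenoxy group directly. N3 has a single bond to C6 and a double bond to N7. N7 carries a formal positive charge and N9 a formal negative charge.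

The product has a new five-membered ring of N2, N9, N7, N3 and C6, four nitrogens and one carbon, fused to the six-membered ring through the shared atoms N2 and C6. C6-N3 gains double-bond character, N2 now bears three bonds, and the drawing carries no formal charges on N7 and N9.

Both barriers are electronic energies in the gas phase, counted from the reactant at its lowest located minimum, on geometries from B3LYP-D3(BJ)/def2-SVP. -0.5 kcal/mol: by so much this step's barrier moves from B3LYP-D3(BJ)/def2-SVP, 20.4 kcal/mol, to ωB97M-V/def2-TZVP, 19.9 kcal/mol. Among the 355 steps of its class computed alike the median move is -0.4 kcal/mol; between -1.0 kcal/mol and +0.8 kcal/mol lie eight of ten: this step lies inside that span. A small median move, -0.4 kcal/mol: on a next step of this class computed alike allow for 1.2 kcal/mol around the barrier at B3LYP-D3(BJ)/def2-SVP with the median added: so near the sum came to the barrier at ωB97M-V/def2-TZVP in eight of ten or more of these steps. On this step itself 20.4 kcal/mol with the median added gives 20.0 kcal/mol, 0.1 kcal/mol from the 19.9 kcal/mol at ωB97M-V/def2-TZVP: within that allowance.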